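In which of its two orientations does `O=[C:5]=[C:7](F)F` add to `CCC(C)(C)[C:2]#[CH:8]`, how high is each barrier, and what sets the two transition states apart?

The bonds to be made start from C5 and C7 of the carbonyl partner and end on C2 and C8 of the alkyne, and these four atoms can be paired in two ways. C5 is the carbonyl carbon, bonded to the oxygen and doubly bonded to C7, and C7 carries the two fluorines. C2 carries the branched alkyl group, C8 carries the one hydrogen of the alkyne, and these two carbons are triply bonded to each other. On the substituted carbon to carbonyl carbon path, drawn as `O=[C:5]=[C:7](F)F.CCC(C)(C)[C:2]#[CH:8]>>CCC(C)(C)[C:2]1=[CH:8][C:7](F)(F)[C:5]1=O`, C5-C2 forms and C7-C8 forms. On the unsubstituted carbon to carbonyl carbon path, drawn as `O=[C:5]=[C:7](F)F.CCC(C)(C)[C:2]#[CH:8]>>CCC(C)(C)[C:2]1=[CH:8][C:5](=O)[C:7]1(F)F`, C5-C8 forms and C7-C2 forms. Each path makes two new carbon-carbon bonds, and neither drawing has a bond that breaks outright. In both, C7-C5 drops to a single bond, while C2-C8 goes from a triple bond to a double bond.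

Each product is a ring of four carbon atoms that keeps one carbon-carbon double bond and the carbonyl group. In `CCC(C)(C)[C:2]1=[CH:8][C:7](F)(F)[C:5]1=O` the alkyl-bearing C2 is bonded to the carbonyl carbon C5, and C8 is bonded to C7. In `CCC(C)(C)[C:2]1=[CH:8][C:5](=O)[C:7]1(F)F` the alkyl-bearing C2 is bonded to C7, and C8 is bonded to C5.

Progress along each path is read from bond orders: bond orders are Wiberg bond orders in the IAO basis, at B3LYP-D3(BJ)/def2-SVP. The open questions can now be put in turn. How far has each new bond come at each transition state? How high is each barrier? In what else do the two transition states differ?

Start with the substituted carbon to carbonyl carbon path, where the carbonyl carbon C5 meets the substituted carbon C2 and C7 meets the terminal carbon C8. C5-C2 has made 34% of its change in bond order at the transition state of the substituted carbon to carbonyl carbon path, and C7-C8 has made 9% of its change in bond order. The two forming bonds have made 22% of their change in bond order on average.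

The unsubstituted carbon to carbonyl carbon path pairs the atoms the other way: C5 meets the terminal carbon C8 and C7 meets the substituted carbon C2. C5-C8 has made 32% of its change in bond order at the transition state of the unsubstituted carbon to carbonyl carbon path, and C7-C2 has made 7% of its change in bond order. The two forming bonds have made 19% of their change in bond order on average.

Both paths leave from the same two molecules, and the next question is how high each barrier stands. What follows is electronic energy at ωB97M-V/def2-TZVP on geometries from B3LYP-D3(BJ)/def2-SVP in the gas phase, with each barrier counted from the separated molecules, wherever nothing else is named. From the substituted carbon to carbonyl carbon path to the unsubstituted carbon to carbonyl carbon path the barrier in electronic energy above the separated molecules at ωB97M-V/def2-TZVP//B3LYP-D3(BJ)/def2-SVP in the gas phase goes down by 1.2 kcal/mol, from 5.8 kcal/mol to 4.6 kcal/mol. The unsubstituted carbon to carbonyl carbon path is favoured over the substituted carbon to carbonyl carbon path, of the paths computed.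

For the two products, the reaction energy in electronic energy between the separate, relaxed molecules of the two sides at ωB97M-V/def2-TZVP//B3LYP-D3(BJ)/def2-SVP in the gas phase on the substituted carbon to carbonyl carbon path, -74.7 kcal/mol, and that on the unsubstituted carbon to carbonyl carbon path, -75.1 kcal/mol, are about the same.

Where on each path does the transition state stand? The transition state is early in both paths. How do the two saddle points compare in the progress of their forming bonds? The mean share of their change in bond order that the two forming bonds have made at the transition state of the substituted carbon to carbonyl carbon path, 22%, and that at the transition state of the unsubstituted carbon to carbonyl carbon path, 19%, are about the same. How evenly do the two new bonds grow on each path? The synchronicity at the transition state of the substituted carbon to carbonyl carbon path, 0.42, is larger than that at the transition state of the unsubstituted carbon to carbonyl carbon path, 0.35. Which new bond has come further within each path? At the transition state of the substituted carbon to carbonyl carbon path, C5-C2 is further along than C7-C8, and at the transition state of the unsubstituted carbon to carbonyl carbon path, C7-C2 is less advanced than C5-C8.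

What do the two barriers come to at the level of the geometries? The barrier in electronic energy above the separated molecules at B3LYP-D3(BJ)/def2-SVP in the gas phase on the substituted carbon to carbonyl carbon path, 1.3 kcal/mol, is higher than that on the unsubstituted carbon to carbonyl carbon path, -1.0 kcal/mol.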